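At the reactant end of the path, before any bond has started to change, the single starting molecule is a bridged bicyclic lactone, and the whole change is drawn in `C[C:3]1=[C:9](C=O)[C@@H:4]2[O:2][C:11](=O)[C@@:10]1(F)[CH:7]=[CH:1]2>>O=[C:11]=[O:2].C[c:3]1[c:10](F)[cH:7][cH:1][cH:4][c:9]1C=O`. As drawn, from left to right, this step is a retro-Diels-Alder loss of carbon dioxide from the bicyclic adduct of a 2-pyrone and an alkyne. The reactant can be read atom by atom. C4 and C10 are the two bridgeheads, and three bridges of two atoms each run between them. One bridge is the lactone unit, O2 and C11: O2 is attached to C4, C11 is attached to C10, and C11 carries a carbonyl oxygen. A second bridge is C1 and C7, a carbon-carbon double bond in which C1 is attached to C4 and C7 to C10. The third bridge is C3 and C9, another carbon-carbon double bond, in which C3 is attached to C10 and C9 to C4. Any two of the bridges, with the bridgeheads, make a ring of six atoms, so the skeleton holds three six-membered rings. The substituents are easily placed. C10 bears a fluorine atom and C4 a hydrogen atom. C3 carries a methyl group and stands next to C10; C9 carries a formyl group and stands next to C4. C1 and C7 each bear one hydrogen atom. Two bonds break in this step, C10-C11 and C4-O2. The fluorine-bearing bridgehead is thus the carbon end of C10-C11, and the hydrogen-bearing bridgehead is the carbon end of C4-O2. The departing unit is carbon dioxide: C11 keeps its carbonyl oxygen, and O2-C11 rises to a double bond. The six carbons that remain, C3, C10, C7, C1, C4 and C9, make up the ring of the other product, a benzene ring. In the reactant, C3-C9 and C7-C1 are the double bonds of this six-carbon ring, while C10-C3, C10-C7, C1-C4 and C4-C9 are single bonds; in the product all six are bonds of the benzene ring. Each substituent stays on its carbon: the methyl group on C3 stands between the fluorine on C10 and the formyl group on C9, and C7, C1 and C4 each carry a hydrogen atom. Energies are electronic, at B3LYP-D3(BJ)/def2-SVP in the gas phase, counted from the minimum at the reactant end of the path; how far a bond has come means the share made of its change in Wiberg bond order between the path's two ends. This step's barrier is 13.1 kcal/mol and its reaction energy -53.7 kcal/mol. The saddle point has C10-C11 at 1.79 Å (bond order 0.58) and C4-O2 at 1.88 Å (bond order 0.47). There the two breaking bonds have come 39% of their way on the mean; in its class, 372 steps computed alike, the median is 39% and eight of ten lie between 36% and 41%: this step lies inside that span. These steps split at their median reaction energy, -53.4 kcal/mol: the more downhill half has its saddle points at a median of 39%, the other half at 39%: within a point of each other: in this class the two halves do not part; this step is of the more downhill half. Three classes, computed alike and ordered by their median reaction energies, each with that median and, behind it, the median of how far the bonds have come at its saddle points: this step's class, 372 steps: -53.4 kcal/mol, 39%; a 6 pi electrocyclic ring closure, 176 steps: -22.7 kcal/mol, 40%; an addition of a carboxylic acid to a carbodiimide over a ring of six, giving the O-acylisourea, 47 steps: -5.9 kcal/mol, 48%. In 0 of every 100 steps of this step's class the bond that stands in C10-C11's place is further along at the saddle point than the one in C4-O2's, in 83 the other way round; in 17 the two are level or no call can be made; for this step no call can be made. Eight of ten or more of the steps of this step's class keep within 3 points of its median; allow for as much on a next step of the class.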